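`N#CC[C:5](=[O:9])[CH:10]=[C:6]=[O:4].[CH2:3]=[O:2]>>N#CC[C:5]1=[CH:10][C:6](=[O:4])[O:2][CH2:3][O:9]1`

`Br[C:5]([CH:10]=[C:6]=[O:4])=[O:9].[CH2:3]=[O:2]>>Br[C:5]1=[CH:10][C:6](=[O:4])[O:2][CH2:3][O:9]1`

One class holds both reactions shown: taken from left to right as drawn, either one is a [4+2] cycloaddition of an alpha-oxoketene with a carbonyl compound to a 1,3-dioxin-4-one.

One group is changed between the two: C5 carries a cyanomethyl group in the cyanomethyl member, bonded through its methylene carbon with the cyano group beyond it, and a bromine atom in the bromo member. On the left-hand side of each reaction stand two molecules: an alpha-oxoketene, with C5 double-bonded to O9 and C10 double-bonded to C6, and formaldehyde, with C3 double-bonded to O2. On the right-hand side stands one molecule, a six-membered ring. Going round it from C5, the atoms are C10, C6, O2, C3 and O9. Two bonds form, the same two in both members: O9-C3 and C6-O2. As drawn, no pair of atoms loses its bond altogether; three double bonds become single ones. O9-C5 drops to a single bond, and so do C10-C6 and C3-O2, while C5-C10 rises to a double bond. On both sides of each reaction the changed group stands directly on C5, an atom whose bonds change: a carbonyl carbon on the left, a ring carbon on the right.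

Lower means further towards the negative; at 1.0 kcal/mol or less apart, two reaction energies are too close to call; for both members the reaction energy is taken between the separate, relaxed molecules of the two sides, right-hand side less left-hand side; neither the kind of energy nor the medium changes: each number is an electronic reaction energy in the gas phase; reactants and products keep the structures optimised at B3LYP-D3(BJ)/def2-SVP, at whichever level their energy is computed.

The cyanomethyl member's reaction energy at B3LYP-D3(BJ)/def2-SVP amounts to -34.0 kcal/mol, the bromo member's to -23.9 kcal/mol; the two differ by 10.1 kcal/mol, with the cyanomethyl member the lower.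

Taken at B3LYP-D3(BJ)/def2-TZVP, the reaction energy is -27.6 kcal/mol in the cyanomethyl member's case and -17.8 kcal/mol in the bromo member's: a difference of 9.8 kcal/mol, and the cyanomethyl member lies lower.

The difference, the bromo member's reaction energy less the cyanomethyl member's, is itself a reaction energy: that of a formal exchange, the bromo member's reaction run forwards and the cyanomethyl member's run backwards.

The shifts from B3LYP-D3(BJ)/def2-SVP to B3LYP-D3(BJ)/def2-TZVP are +6.4 kcal/mol (the cyanomethyl member) and +6.1 kcal/mol (the bromo member): the difference goes from +10.1 kcal/mol to +9.8 kcal/mol, a change of 0.3 kcal/mol.

The count for this class covers 824 pairs built from 468 reactions: a reaction energy shifts by 7.5 kcal/mol in the median, a difference by 0.5 kcal/mol (sizes only); eight in ten differences change by 1.0 kcal/mol at most; of 551 pairs with a lower member at B3LYP-D3(BJ)/def2-SVP, that member is still the lower at B3LYP-D3(BJ)/def2-TZVP in 502, the other one in none, and the call is too close in 49; this pair was itself counted.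

If a further pair from the class is to be judged, estimate the difference at B3LYP-D3(BJ)/def2-TZVP by the one at B3LYP-D3(BJ)/def2-SVP; eight times out of ten the two lie within 1.0 kcal/mol; the ranking is kept in 502 of 551 ranked pairs; for a single reaction energy the median shift is 7.5 kcal/mol, two times the difference's 0.5 kcal/mol or more; the counts compare one setting with the other and give no verdict on either level.

The rule, applied to this pair, misses by 0.3 kcal/mol, within the 1.0 kcal/mol allowed; the ranking is the same both times: the cyanomethyl member lies lower at B3LYP-D3(BJ)/def2-SVP and at B3LYP-D3(BJ)/def2-TZVP.

How often such an estimate holds was counted on some computed cases of the class; for further cases it may hold less often.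

The reaction energies are better taken from ωB97M-V/def2-TZVP, which on the same geometries gives -33.0 kcal/mol for the cyanomethyl member and -24.6 kcal/mol for the bromo member.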